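`CC(C)Oc1ccc(-[c:7]2[n:6][n:8][n:2](C)[n:4]2)cc1`

What has to be known first? The ring of the starting tetrazole carries an aryl group on C7, itself bearing an isopropoxy group in the para position, and a methyl group on N2. C7 is bonded to N6 and N4, while N2 is bonded to N8 and N4. Drawn in full, the step is `CC(C)Oc1ccc(-[c:7]2[n:6][n:8][n:2](C)[n:4]2)cc1>>CC(C)Oc1ccc([C:7]#[N+:4][N-:2]C)cc1.[N:6]#[N:8]`.

As drawn, from left to right, this step is a loss of dinitrogen from a 2,5-disubstituted tetrazole to a nitrile imine.

Two bonds break, C7-N6 and N2-N8, and N6 leaves with N8 as dinitrogen. The open chain of the product keeps N4 between C7 and N2.

How hard should that be? The forecaster reasoned that a stable ring would have to give up a share of its delocalization energy before the triple bond of dinitrogen is gained. It thought that such an extrusion would need strong heating. The forecaster expected the electron-donating aryl group on C7 to ease the barrier a little by conjugating with the developing dipole. The forecaster thought the methyl group on N2 would help the terminal nitrogen only weakly. For the overall change, the forecaster reasoned that the strong triple bond would be set against the lost ring and the open dipole. It expected the net change to be uphill.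

Before any figure, what exactly is being quoted? What follows is electronic energy at ωB97M-V/def2-TZVP on geometries from B3LYP-D3(BJ)/def2-SVP in the gas phase wherever nothing else is named, with each barrier counted from the minimum at the reactant end of the path.

How high, then, is the saddle point? The calculation arrives at a barrier in electronic energy above the minimum at the reactant end of the path at ωB97M-V/def2-TZVP//B3LYP-D3(BJ)/def2-SVP in the gas phase that comes to 51.2 kcal/mol. The blind forecast of 37.0 kcal/mol for the barrier in electronic energy above the minimum at the reactant end of the path at ωB97M-V/def2-TZVP//B3LYP-D3(BJ)/def2-SVP in the gas phase came out 14.2 kcal/mol too low.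

How much does that figure hang on the method? The barrier in electronic energy above the minimum at the reactant end of the path in the gas phase, always with the saddle point and the minima on both sides as optimised at B3LYP-D3(BJ)/def2-SVP, comes to 43.9 kcal/mol at B3LYP-D3(BJ)/def2-SVP, 50.0 kcal/mol at PBE0-D3(BJ)/def2-TZVP, 51.1 kcal/mol at ωB97X-D/6-311+G(d,p), 55.2 kcal/mol at ωB97X-D/def2-SVP and 51.2 kcal/mol at ωB97M-V/def2-TZVP.

And how far does each stand from the level that made the geometries? Set against B3LYP-D3(BJ)/def2-SVP, PBE0-D3(BJ)/def2-TZVP//B3LYP-D3(BJ)/def2-SVP raises the barrier, counted from the minimum at the reactant end of the path, by 6.1 kcal/mol, both in electronic energy in the gas phase. Next, set against B3LYP-D3(BJ)/def2-SVP, ωB97X-D/6-311+G(d,p)//B3LYP-D3(BJ)/def2-SVP raises the barrier, counted from the minimum at the reactant end of the path, by 7.1 kcal/mol, both in electronic energy in the gas phase. For the small basis, set against B3LYP-D3(BJ)/def2-SVP, ωB97X-D/def2-SVP//B3LYP-D3(BJ)/def2-SVP raises the barrier, counted from the minimum at the reactant end of the path, by 11.3 kcal/mol, both in electronic energy in the gas phase.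

What does a surrounding continuum do to the saddle point? Going from the gas phase to a conductor-like polarizable continuum model of toluene at B3LYP-D3(BJ)/def2-SVP, in electronic energy, raises the barrier, counted from the minimum at the reactant end of the path, by 1.7 kcal/mol, and going from the gas phase to the SMD (solvation model based on density) continuum model of toluene at B3LYP-D3(BJ)/def2-SVP, in electronic energy, raises the barrier, counted from the minimum at the reactant end of the path, by 2.6 kcal/mol. For the second solvent, going from the gas phase to a conductor-like polarizable continuum model of acetonitrile at B3LYP-D3(BJ)/def2-SVP, in electronic energy, raises the barrier, counted from the minimum at the reactant end of the path, by 3.0 kcal/mol, and going from the gas phase to the SMD (solvation model based on density) continuum model of acetonitrile at B3LYP-D3(BJ)/def2-SVP, in electronic energy, raises the barrier, counted from the minimum at the reactant end of the path, by 4.1 kcal/mol.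

Where does the step lead, once dinitrogen has left? The path ends with a 24.8 kcal/mol reaction energy in electronic energy between the minima at the two ends of the path at B3LYP-D3(BJ)/def2-SVP in the gas phase. The same end point carries a 26.3 kcal/mol reaction energy in electronic energy between the minima at the two ends of the path at ωB97M-V/def2-TZVP//B3LYP-D3(BJ)/def2-SVP in the gas phase. The blind forecast of 18.0 kcal/mol for the reaction energy in electronic energy between the minima at the two ends of the path at ωB97M-V/def2-TZVP//B3LYP-D3(BJ)/def2-SVP in the gas phase came out 8.3 kcal/mol too low.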